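In `CC[C:8](/[CH:1]=[N:5]/C(OC)OC)=[N+:2]=[N-:9]>>CC[c:8]1[cH:1][n:5](C(OC)OC)[n:9][n:2]1` one bond has to be made, N5-N9, and none has to be broken. N9 is the terminal nitrogen of the diazo group on C8, and N5 is the imine nitrogen, which carries the dimethoxymethyl group. C1 stands between C8 and N5, and the ethyl group is attached to C8. N5-C1 and N2-N9 are drawn double in the reactant and C1-C8 single; each of them stands in the ring of the product `CC[c:8]1[cH:1][n:5](C(OC)OC)[n:9][n:2]1`. That ring holds C8, C1, N5, N9 and N2. Closing N5-N9 joins the two ends of the chain.

As drawn, from left to right, this step is a ring closure of an alpha-diazoimine to a 1,2,3-triazole.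

The saddle point and the minima on both sides were optimised at B3LYP-D3(BJ)/def2-SVP in the gas phase; every other level below is a single point on those structures. How high is the barrier to this ring closure at the level of that geometry? How far does the number differ from level to level on the same structures, and how far does the reaction energy differ?

What follows is electronic energy at B3LYP-D3(BJ)/def2-SVP in the gas phase, with each barrier counted from the reactant at its lowest located minimum, wherever nothing else is named. The climb to the saddle point comes out as an 8.7 kcal/mol barrier above the reactant at its lowest located minimum, in electronic energy at B3LYP-D3(BJ)/def2-SVP in the gas phase. For the step as a whole the calculation gives a reaction energy that comes to -20.3 kcal/mol between the reactant and the product, each at its lowest located minimum, in electronic energy at B3LYP-D3(BJ)/def2-SVP in the gas phase.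

Now the single points, one functional after another and one basis set after another. The first takes away the dispersion correction and changes the basis set. It brings an 8.6 kcal/mol barrier above the reactant at its lowest located minimum, in electronic energy at B3LYP/6-31G(d)//B3LYP-D3(BJ)/def2-SVP in the gas phase, and for the step as a whole a reaction energy that comes to -20.3 kcal/mol between the reactant and the product, each at its lowest located minimum, in electronic energy at B3LYP/6-31G(d)//B3LYP-D3(BJ)/def2-SVP in the gas phase. In electronic energy in the gas phase, the change from B3LYP-D3(BJ)/def2-SVP to B3LYP/6-31G(d)//B3LYP-D3(BJ)/def2-SVP moves the barrier, counted from the reactant at its lowest located minimum, by 0.1 kcal/mol: the two values count as about the same.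

The next single point keeps that basis set and puts the dispersion correction back. Here the calculation arrives at a 7.9 kcal/mol barrier above the reactant at its lowest located minimum, in electronic energy at B3LYP-D3(BJ)/6-31G(d)//B3LYP-D3(BJ)/def2-SVP in the gas phase, with a reaction energy that comes to -20.8 kcal/mol between the reactant and the product, each at its lowest located minimum, in electronic energy at B3LYP-D3(BJ)/6-31G(d)//B3LYP-D3(BJ)/def2-SVP in the gas phase. In electronic energy in the gas phase, the change from B3LYP-D3(BJ)/def2-SVP to B3LYP-D3(BJ)/6-31G(d)//B3LYP-D3(BJ)/def2-SVP moves the barrier, counted from the reactant at its lowest located minimum, by 0.8 kcal/mol: the two values count as about the same.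

A third keeps the correction and changes the basis set again. This one yields a 9.7 kcal/mol barrier above the reactant at its lowest located minimum, in electronic energy at B3LYP-D3(BJ)/def2-TZVP//B3LYP-D3(BJ)/def2-SVP in the gas phase, and beside it stands a reaction energy that comes to -18.3 kcal/mol between the reactant and the product, each at its lowest located minimum, in electronic energy at B3LYP-D3(BJ)/def2-TZVP//B3LYP-D3(BJ)/def2-SVP in the gas phase. In electronic energy in the gas phase, the change from B3LYP-D3(BJ)/def2-SVP to B3LYP-D3(BJ)/def2-TZVP//B3LYP-D3(BJ)/def2-SVP moves the barrier, counted from the reactant at its lowest located minimum, by 1.0 kcal/mol: the two values count as about the same.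

The last two single points leave that family for another functional, each with a basis set of its own. One of them presents an 11.7 kcal/mol barrier above the reactant at its lowest located minimum, in electronic energy at M06-2X/6-311+G(d,p)//B3LYP-D3(BJ)/def2-SVP in the gas phase, alongside a reaction energy that comes to -23.5 kcal/mol between the reactant and the product, each at its lowest located minimum, in electronic energy at M06-2X/6-311+G(d,p)//B3LYP-D3(BJ)/def2-SVP in the gas phase. In electronic energy in the gas phase, the change from B3LYP-D3(BJ)/def2-SVP to M06-2X/6-311+G(d,p)//B3LYP-D3(BJ)/def2-SVP raises the barrier, counted from the reactant at its lowest located minimum, by 3.0 kcal/mol. The other, on the basis set of the third single point, closes the series with a 12.7 kcal/mol barrier above the reactant at its lowest located minimum, in electronic energy at M06-2X/def2-TZVP//B3LYP-D3(BJ)/def2-SVP in the gas phase and a reaction energy that comes to -23.0 kcal/mol between the reactant and the product, each at its lowest located minimum, in electronic energy at M06-2X/def2-TZVP//B3LYP-D3(BJ)/def2-SVP in the gas phase. In electronic energy in the gas phase, the change from B3LYP-D3(BJ)/def2-SVP to M06-2X/def2-TZVP//B3LYP-D3(BJ)/def2-SVP raises the barrier, counted from the reactant at its lowest located minimum, by 4.0 kcal/mol.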